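Student: What does this bridged lactone do here, and how high is the barrier for it?

Tutor: Let us take the reaction as drawn, `O=C1C[C@@]2(C[C@H:9]3[CH:2]=[CH:8][C@@H:5]2[C:7](=O)[O:3]3)C(=O)O1>>O=[C:7]=[O:3].O=C1C[C@@]2(C[CH:9]=[CH:2][CH:8]=[CH:5]2)C(=O)O1`. Begin on the left with the groups around the labelled atoms. C7 carries a carbonyl oxygen and is bonded to the ring oxygen O3, so these two atoms belong to a lactone group. C7 is also bonded to C5, and O3 to C9, and each of C5 and C9 bears one hydrogen. These two carbons are the bridgeheads of a bicyclic skeleton, and three bridges of two atoms each run between them. One bridge is C7 with O3. The second is C8 with C2, a carbon-carbon double bond with one hydrogen on each end. The third is a methylene group next to C9 and a quaternary carbon next to C5. That quaternary carbon is a spiro centre: it also belongs to a five-membered ring, a cyclic anhydride with two carbonyl groups linked through an oxygen, and one of these carbonyl carbons is bonded straight to it. So C5 stands next to the spiro carbon, while C9 has the methylene group as its neighbour.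

Now the right side. The bridge of C7 and O3 has gone, and it stands there as carbon dioxide, `O=C=O`. What remains is `O=C1C[C@]2([CH:5]=[CH:8][CH:2]=[CH:9]C2)C(=O)O1`: the same spiro anhydride, now on a six-membered carbon ring with two double bonds in a row, one between C9 and C2 and one between C8 and C5. The six carbons of that ring stay bonded in one ring on both sides, and the anhydride ring is untouched. The step therefore takes one molecule to two. How high is the pass between them?

No structure was relaxed in a solvent: each number there rests on single points at the gas-phase geometries and is set against the gas phase; energies are electronic, at B3LYP-D3(BJ)/def2-SVP, the barrier counted from the minimum at the reactant end of the path; 0.5 kcal/mol or less counts as about the same. The calculation finds a barrier of 30.9 kcal/mol in the gas phase. For acetonitrile, the conductor-like model lowers the barrier by 1.9 kcal/mol; SMD lowers it by 1.6 kcal/mol. For toluene, the conductor-like model lowers the barrier by 1.0 kcal/mol; SMD lowers it by 0.8 kcal/mol. Of the two solvents in the conductor-like model, acetonitrile gives the lower barrier, by 0.9 kcal/mol. The charges are IAO charges. The labelled atoms are the bridgeheads C5 and C9, the alkene carbons C2 and C8, and the carbonyl carbon C7 and ring oxygen O3 of the lactone bridge; at them C5-C7 breaks, C9-O3 breaks, C5-C8 rises to a double bond, C2-C9 rises to a double bond, O3-C7 rises to a double bond, and C8-C2 drops to a single bond. At the transition state the labelled atoms bear about as much charge, signs aside, as at the reactant end of the path. In every 100 steps computed alike whose labelled atoms bear about as much charge, signs aside, at the transition state, acetonitrile in the conductor-like model lowers the barrier in 55, raises it in 12 and leaves it about the same in 33: this step belongs to the 55 with the lower barrier; in SMD acetonitrile lowers this step's barrier.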